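The question: for `CC(=O)OC[C@H:3](C(C)C)[C:8](=O)[CH:7]=[N+:5]=[N-:1]>>CC(=O)OC[C@H:3](C(C)C)[CH:7]=[C:8]=O.[N:5]#[N:1]`, which bonds change, in what order, where does the transition state lie, and how high is the barrier? C8 is a carbonyl carbon: it carries a doubly bonded oxygen and stands between C3 and C7. C7 carries one hydrogen and the diazo group, bonded through N5, with N1 at the terminus. C3 is a stereocentre with three other groups on it besides C8: one hydrogen, an isopropyl group and a methylene group that leads through oxygen to an acetate ester.

Reading across the arrow, C3-C7 forms, C3-C8 breaks and C7-N5 breaks. On the right, C7 and C8 share a double bond, and C8 keeps its oxygen, so two cumulated double bonds run from C7 through C8 to that oxygen. N5 and N1 leave as dinitrogen, drawn with a triple bond between them. C3 thus trades C8 for C7 as its partner, and the isopropyl group, the ester arm and the hydrogen stay on C3. The step drawn here, read from left to right, is a Wolff rearrangement.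

The bond orders are of Wiberg's kind, in the IAO basis. Barriers are counted from the minimum at the reactant end of the path; unless something else is named they are given in electronic energy, in the gas phase, at B3LYP-D3(BJ)/def2-SVP. Look at the atom pairs C3-C7, C3-C8 and C7-N5; C3 and C7 have no bond between them in the drawn reactant. In the calculation, 1% into the stretch of the path in which the bonds change, the electronic energy at B3LYP-D3(BJ)/def2-SVP in the gas phase stands at 17.0 kcal/mol above the minimum at the reactant end of the path; C3-C7 is 2.53 Å long (bond order 0.01), C3-C8 is 1.55 Å long (0.94), C7-N5 is 1.51 Å long (1.13).

Does C7-N5 change together with C3-C7 and C3-C8, or one after the other? Along the path C3-C7 lags behind C7-N5, and along the path C7-N5 changes before C3-C8. How far along does each of C7-N5, C3-C7 and C3-C8 reach the midpoint of its change? C7-N5 is half changed at 17% of the stretch of the path in which the bonds change, C3-C7 is half changed at 65% of that stretch, and C3-C8 is half changed at 63% of that stretch. Along the path the bonds change in one stage.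

Where does the transition state lie? The transition state lies at 37% of the stretch of the path in which the bonds change. Judged by how far the bond changes have come, the transition state is early. The calculation gives a barrier in electronic energy above the minimum at the reactant end of the path at B3LYP-D3(BJ)/def2-SVP in the gas phase that comes to 42.9 kcal/mol. Right beside it stands a barrier in electronic energy above the minimum at the reactant end of the path at ωB97M-V/def2-TZVP//B3LYP-D3(BJ)/def2-SVP in the gas phase that comes to 33.0 kcal/mol.

The bonds to read at that saddle point are C7-N5 and C3-C7. On the computed path, 37% into the stretch of the path in which the bonds change, the electronic energy at B3LYP-D3(BJ)/def2-SVP in the gas phase stands at 42.9 kcal/mol above the minimum at the reactant end of the path; C3-C7 is 2.21 Å long (bond order 0.17), C3-C8 is 1.59 Å long (0.81), C7-N5 is 2.17 Å long (0.23). The point at 37% of that stretch is not the path's end: its energy stands 65.0 kcal/mol above the minimum at the product end of the path. The step carries a -22.1 kcal/mol reaction energy in electronic energy between the minima at the two ends of the path at B3LYP-D3(BJ)/def2-SVP in the gas phase. This step's reaction energy is better taken from ωB97M-V/def2-TZVP, which on the same geometries gives -32.8 kcal/mol.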